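The same two molecules start every path. One is `C1C[N+:5]([O-:8])=[CH:4]C1`, a five-membered ring with a double bond between C4 and N5. N5 carries a formal positive charge, and O8 on it a formal negative charge. The other is `C/[CH:1]=[CH:7]/C(F)(F)F`, an alkene. C1 bears the methyl group and C7 bears the trifluoromethyl group.

C4 and O8 are the two ends that must bond to the alkene carbons, and I see two ways to pair them. In one orientation, O8 bonds to C1 and C4 bonds to C7: `C1C[N+:5]([O-:8])=[CH:4]C1.C/[CH:1]=[CH:7]/C(F)(F)F>>C[C@@H:1]1[O:8][N:5]2CCC[C@@H:4]2[C@H:7]1C(F)(F)F`. In the other, O8 bonds to C7 and C4 bonds to C1: `C1C[N+:5]([O-:8])=[CH:4]C1.C/[CH:1]=[CH:7]/C(F)(F)F>>C[C@@H:1]1[C@H:4]2CCC[N:5]2[O:8][C@H:7]1C(F)(F)F`. Either way two bonds form, and the reacting atoms make a ring of five atoms. C4-N5 drops to a single bond, and so does C1-C7.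

Each orientation comes in two shapes, endo and exo, with methyl as the reference group. That makes four paths, and I fix their names now. The endo methyl-bearing carbon at oxygen path ends in `C[C@@H]1ON2CCC[C@@H]2[C@H]1C(F)(F)F`. The exo methyl-bearing carbon at carbon path ends in `C[C@@H]1[C@H]2CCCN2O[C@H]1C(F)(F)F`. The endo methyl-bearing carbon at carbon path ends in `C[C@H]1[C@H]2CCCN2O[C@@H]1C(F)(F)F`. The exo methyl-bearing carbon at oxygen path ends in `C[C@H]1ON2CCC[C@@H]2[C@@H]1C(F)(F)F`.

Three things are open. Which orientation has the lower barriers? Does endo or exo make a difference within an orientation? Does the reaction energy go along with the barrier?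

I go through the saddle points one at a time, and I need a measure of how far each new bond has come: the bond orders are of Wiberg's kind, in the IAO basis, at B3LYP-D3(BJ)/def2-SVP.

I begin with the new bonds C4-C7 and O8-C1. The geometry shows lengths of 2.20 Å for C4-C7 and 2.01 Å for O8-C1 at the transition state of the endo methyl-bearing carbon at oxygen path. As for progress, C4-C7 has covered 39% of the way to its product bond order, and O8-C1 has covered 42% of the way to its product bond order.

Now I swap the pairing, and the new bonds are C4-C1 and O8-C7. Here I read lengths of 2.09 Å for C4-C1 and 2.09 Å for O8-C7 at the transition state of the exo methyl-bearing carbon at carbon path. On progress, C4-C1 has covered 46% of the way to its product bond order, and O8-C7 has covered 37% of the way to its product bond order.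

I keep this pairing and change the shape. The geometry has lengths of 2.11 Å for C4-C1 and 2.05 Å for O8-C7 at the transition state of the endo methyl-bearing carbon at carbon path. Then C4-C1 has covered 45% of the way to its product bond order, and O8-C7 has covered 38% of the way to its product bond order.

One path remains, back with C4-C7 and O8-C1. I find lengths of 2.21 Å for C4-C7 and 1.96 Å for O8-C1 at the transition state of the exo methyl-bearing carbon at oxygen path. Here C4-C7 has covered 40% of the way to its product bond order, and O8-C1 has covered 45% of the way to its product bond order.

Now the energies. I fix the convention: energies are given in electronic energy at ωB97M-V/def2-TZVP//B3LYP-D3(BJ)/def2-SVP in the gas phase and a barrier is counted from the separated molecules, unless something else is named. How high is each barrier? The calculation ranks them, in rising order of the barrier in electronic energy above the separated molecules at ωB97M-V/def2-TZVP//B3LYP-D3(BJ)/def2-SVP in the gas phase: the exo methyl-bearing carbon at oxygen path, 8.2 kcal/mol; the endo methyl-bearing carbon at oxygen path, 10.0 kcal/mol; the exo methyl-bearing carbon at carbon path, 12.7 kcal/mol, and the endo methyl-bearing carbon at carbon path, 13.0 kcal/mol, about the same. The series spans a range of 4.8 kcal/mol between the lowest and the highest value of the barrier in electronic energy above the separated molecules at ωB97M-V/def2-TZVP//B3LYP-D3(BJ)/def2-SVP in the gas phase in the series.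

Next I set the two paths with the methyl-bearing carbon at oxygen side by side. The barrier in electronic energy above the separated molecules at ωB97M-V/def2-TZVP//B3LYP-D3(BJ)/def2-SVP in the gas phase of the exo methyl-bearing carbon at oxygen path lies 1.8 kcal/mol below that of the endo methyl-bearing carbon at oxygen path. The exo methyl-bearing carbon at oxygen path is favoured over the endo methyl-bearing carbon at oxygen path, of the paths computed.

Where does each saddle point stand along its path? The transition state is central in all four paths. Do the two new bonds keep pace in the pair I just compared? At the transition state of the endo methyl-bearing carbon at oxygen path, O8-C1 and C4-C7 are about equally far along, and O8-C1 and C4-C7 are about equally far along at the transition state of the exo methyl-bearing carbon at oxygen path.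

I check the same pair at the geometry's own level. One path has a 4.5 kcal/mol barrier in electronic energy above the separated molecules at B3LYP-D3(BJ)/def2-SVP in the gas phase on the endo methyl-bearing carbon at oxygen path. The other has a 2.2 kcal/mol barrier in electronic energy above the separated molecules at B3LYP-D3(BJ)/def2-SVP in the gas phase on the exo methyl-bearing carbon at oxygen path.

That leaves the products. I line up all four, in rising order of the reaction energy in electronic energy between the separate, relaxed molecules of the two sides at ωB97M-V/def2-TZVP//B3LYP-D3(BJ)/def2-SVP in the gas phase: the endo methyl-bearing carbon at oxygen path, -36.1 kcal/mol; the exo methyl-bearing carbon at oxygen path, -33.7 kcal/mol, and the exo methyl-bearing carbon at carbon path, -32.9 kcal/mol, about the same; the endo methyl-bearing carbon at carbon path, -31.8 kcal/mol.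

Does the reaction energy go along with the barrier here?

Among the four paths, in three of the four pairs that differ in both, the lower barrier in electronic energy above the separated molecules at ωB97M-V/def2-TZVP//B3LYP-D3(BJ)/def2-SVP in the gas phase goes with the lower reaction energy between the separate, relaxed molecules of the two sides, in the other one with the higher; in one further pair the barrier differs though the reaction energy does not.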